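`N[NH:2][CH3:5].N/[CH:3]=[CH:1]/O`

What sits at the reacting atoms, as drawn? Read the left side of the arrow and you find an amino group on N2, three hydrogens on the methyl carbon C5, an amino group on C3 and a hydroxyl group on C1: `N[NH:2][CH3:5].N/[CH:3]=[CH:1]/O>>N[N:2]=[CH2:5].N[CH2:3][CH2:1]O`.

A class here gathers steps in which the same bonds change; in this step two carbon-hydrogen bonds form, a carbon-hydrogen bond breaks, a hydrogen-nitrogen bond breaks, a carbon-nitrogen single bond becomes a double bond and a carbon-carbon double bond becomes a single bond; its fellow members are steps that start from two molecules, from a public data set, recomputed here. In the steps of one class the same bonds change and the same ones share an atom; the members have at most 10 non-hydrogen atoms.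

What are the two molecules, then? One is methylhydrazine, where N2 holds H2 and links the amino nitrogen to C5, and H5 is one of the three hydrogens on C5. The other is aminoethenol, where a double bond joins C1 and C3 and each of these carbons carries one hydrogen.

Where do the hydrogens go? You follow H2 from N2 to C3: N2-H2 breaks and H2-C3 forms. You follow H5 from C5 to C1: C5-H5 breaks and H5-C1 forms. And the heavy atoms? C5-N2 rises to a double bond and C1-C3 drops to a single bond. At the saddle point the reacting atoms N2, H2, C3, C1, H5 and C5 form a ring of six atoms. You end with a hydrazone, whose N2 now bears no hydrogen and whose C5 bears two, and with aminoethanol, whose C3 and C1 each now bear two hydrogens.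

Both barriers are electronic energies in the gas phase, counted from the separated molecules, on geometries from B3LYP-D3(BJ)/def2-SVP. This step's barrier reads 50.4 kcal/mol at M06-2X/def2-TZVP and 50.6 kcal/mol at ωB97M-V/def2-TZVP, a move by +0.2 kcal/mol. Among the 62 steps of its class computed alike the median move is +0.6 kcal/mol; between -0.1 kcal/mol and +1.1 kcal/mol lie eight of ten: this step lies inside that span. A median move of +0.6 kcal/mol is less than the scatter around it: the allowance counts for more than the median; the barrier at ωB97M-V/def2-TZVP of a next step computed alike is estimated by its barrier at M06-2X/def2-TZVP with the class's median added, give or take 0.7 kcal/mol: it held in eight of ten or more of these steps. With nothing added this step's barrier at M06-2X/def2-TZVP lies 0.2 kcal/mol from the one at ωB97M-V/def2-TZVP; the class's median brings it to 51.0 kcal/mol, which is 0.4 kcal/mol off: within the allowance; for this one step adding the median widens the miss. This step belongs to the 62 steps counted.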